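Which groups sit on or next to the reacting atoms? The carbodiimide `CCC[N:6]=[C:3]=NC` carries a propyl group on N6 and a methyl group on the other nitrogen bonded to C3. Its partner `[O:9]=[CH:1][OH:7]` is formic acid, in which C1 bears one hydrogen, O9 is the carbonyl oxygen and O7 is the hydroxyl oxygen, with H7 on it. The right side holds one molecule, `CCC[NH:6]/[C:3](=N/C)[O:9][CH:1]=[O:7]`.

As drawn, from left to right, this step is an addition of a carboxylic acid to a carbodiimide over a ring of six, giving the O-acylisourea.

Which bonds are new on the product side? C3-O9 forms, joining the central carbon of the carbodiimide to the carbonyl oxygen of the acid. N6-H7 forms as well, giving the propyl-bearing nitrogen a hydrogen.

Which bond is gone? O7-H7 breaks, and O7 carries no hydrogen in the product.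

What becomes of the drawn double bonds at the reacting atoms? N6-C3 drops to a single bond. O9-C1 drops to a single bond as well, while C1-O7 rises to a double bond. The acid's two oxygens have exchanged their drawn roles: O7 is the carbonyl oxygen on the product side, and O9 is the bridging oxygen between C3 and C1.

The class is one in which two molecules become one; a reaction energy here is the product side's energy less the reactant side's, taken between the separate, relaxed molecules of the two sides; geometries, harmonic frequencies and energies are all computed at B3LYP-D3(BJ)/def2-SVP in the gas phase.

This step's reaction energy: -20.3 kcal/mol in electronic energy, -17.5 kcal/mol with zero-point energy; the correction is +2.8 kcal/mol.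

Every vibration keeps some energy even at absolute zero, its zero-point energy, and the correction is the change of that energy; where two molecules join, part of their translation and rotation turns into new vibrations, which add to the product side's zero-point energy.

For the 30,156 computed steps of whatever class in which two molecules become one, the largest with 28 non-hydrogen atoms, the corrections centre on a median of +4.5 kcal/mol, with four in five between +3.4 kcal/mol and +5.6 kcal/mol; for a similar step of a class not counted here the rule by the count of molecules says: add 4.5 kcal/mol to its electronic reaction energy; margin 1.1 kcal/mol. That count is mostly of cycloadditions, though, and a whole class of any kind can lie outside its margin.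

In this class by itself 71 steps are counted: a median correction of +2.7 kcal/mol, with four in five from +2.5 kcal/mol to +3.0 kcal/mol; this step's own correction lies inside that range.

With the class known, add 2.7 kcal/mol to a further step's electronic reaction energy to get the one with zero-point energy, with a margin of 0.3 kcal/mol (how far that range reaches from its median: at least four in five of the counted steps stay within that margin); a margin here is on the correction alone, not on the reaction energy's own accuracy.

The rule by the count of molecules, worked on this step, gives -15.8 kcal/mol where the calculation has -17.5 kcal/mol: 1.7 kcal/mol apart, outside that rule's margin of 1.1 kcal/mol.

The class's rule, worked likewise: -20.3 kcal/mol plus 2.7 kcal/mol gives -17.6 kcal/mol, and that lies 0.1 kcal/mol from the computed -17.5 kcal/mol, inside the class's margin of 0.3 kcal/mol; of the two the class's rule lands nearer.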